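`Cn1cc(Cl)[n:2][c:3]1[N:8]=[N+:6]=[N-:7]`

What actually happens when the azide group on this chlorinated ring closes up, and how high is the climb?

Good question; let us take it slowly and begin with the drawing. The starting molecule has a five-membered ring of three carbons and two nitrogens. One ring nitrogen carries a methyl group, and one ring carbon carries a chlorine. N2 is the other ring nitrogen, and its neighbours in the ring are the chlorine-bearing carbon and C3. C3 sits between N2 and the methyl-bearing nitrogen, and it carries the azide chain through N8. From N8 the chain runs to N6 and ends at N7. As drawn, N6 has a formal positive charge and N7 a formal negative one.

Now put the two sides next to each other: `Cn1cc(Cl)[n:2][c:3]1[N:8]=[N+:6]=[N-:7]>>Cn1cc(Cl)[n:2]2[c:3]1[n:8][n:6][n:7]2`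

As drawn, from left to right, this step is an azide-tetrazole ring closure.

Read the right-hand side atom by atom. N7 was the free end of the chain, and now it is bonded to N2. So one new bond forms, N2-N7, and a second ring closes through N2, C3, N8, N6 and N7. Nothing is lost as drawn: N2-C3, C3-N8 and N6-N7 connect the same atoms on both sides. The chlorine and the methyl group stay on their atoms, and the formal charges of the chain are gone on the right.

That leaves several things open. How high is the climb? Where along the path does the transition state lie? In how many stages do the bonds change? And where does the right-hand side stand in energy against the left?

We need two conventions for the numbers. Energies are given in electronic energy at B3LYP-D3(BJ)/def2-SVP in the gas phase, unless something else is named, and a barrier is counted from the minimum at the reactant end of the path. Bond orders are Wiberg bond orders in the IAO basis.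

Now walk along the path, and keep your eye on the pair N2 and N7. In the calculation, at 3% of the stretch of the path in which the bonds change the electronic energy at B3LYP-D3(BJ)/def2-SVP in the gas phase is 18.5 kcal/mol above the minimum at the reactant end of the path, with N2-N7 at 2.41 Å (bond order 0.10).

Next, go on to the top of the climb and ask where it lies. The transition state lies at 57% of the stretch of the path in which the bonds change. Judged by how far the bond changes have come, the transition state is central. Crossing this saddle point takes a barrier in electronic energy above the minimum at the reactant end of the path at B3LYP-D3(BJ)/def2-SVP in the gas phase that comes to 27.7 kcal/mol. Beside that stands a barrier in electronic energy above the minimum at the reactant end of the path at ωB97M-V/def2-TZVP//B3LYP-D3(BJ)/def2-SVP in the gas phase that comes to 25.6 kcal/mol.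

And the one new bond, how far along the stretch does its change lie? N2-N7 is half changed at 59% of the stretch of the path in which the bonds change. As for the stages, along the path the bonds change in one stage.

Past the saddle point, return to the same pair of atoms and read their distance and bond order again. Computed along the path, at 73% of the stretch of the path in which the bonds change the electronic energy at B3LYP-D3(BJ)/def2-SVP in the gas phase is 26.2 kcal/mol above the minimum at the reactant end of the path, with N2-N7 at 1.69 Å (bond order 0.77). The point at 73% of that stretch is not the path's end: its energy stands 11.0 kcal/mol above the minimum at the product end of the path. For the step as drawn, the calculation gives a 15.2 kcal/mol reaction energy in electronic energy between the minima at the two ends of the path at B3LYP-D3(BJ)/def2-SVP in the gas phase.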